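`COC(=O)c1ccc(/[CH:7]=[CH:5]\[O:6][CH2:9][CH:4]=[CH2:1])cc1`

We begin at the board with what sits on the atoms that react. C7 carries a benzene ring, and that ring bears an ester group at the para position. C7 is doubly bonded to C5, and C5 carries the ether oxygen O6. From O6 a methylene carbon, C9, leads on to C4, and C4 is doubly bonded to the terminal methylene carbon C1. The two ends of this chain are C7 and C1. Here is the step as drawn: `COC(=O)c1ccc(/[CH:7]=[CH:5]\[O:6][CH2:9][CH:4]=[CH2:1])cc1>>COC(=O)c1ccc([C@H:7]([CH2:1][CH:4]=[CH2:9])[CH:5]=[O:6])cc1`. The step drawn here, read from left to right, is a Claisen-type [3,3]-sigmatropic rearrangement of an allyl vinyl or allyl aryl ether, sulfide or amine.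

Now we read across the arrow. C7-C1 forms and O6-C9 breaks. C5-O6 rises to a double bond, and C9-C4 rises to a double bond. C7-C5 drops to a single bond, and C4-C1 drops to a single bond. On the right, C5 and O6 make an aldehyde group on C7, and C7 also holds the benzene ring and an allyl chain running through C1, C4 and C9. At the saddle point the reacting atoms form a ring of six atoms, in a chair.

That saddle point and the minima on both sides were optimised at B3LYP-D3(BJ)/def2-SVP in the gas phase, and every other level we use is a single point on those structures. How high is the barrier for this step? How large is the reaction energy? And when we hold the structures and change the level, by how much does the barrier differ?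

Let us fix the convention. Energies are given in electronic energy at B3LYP-D3(BJ)/def2-SVP in the gas phase, unless something else is named, and a barrier is counted from the reactant at its lowest located minimum. For the climb to the saddle point, the calculation gives a barrier of 25.4 kcal/mol in electronic energy above the reactant at its lowest located minimum at B3LYP-D3(BJ)/def2-SVP in the gas phase. For the whole step it finds a reaction energy of -12.5 kcal/mol in electronic energy between the separate, relaxed molecules of the two sides at B3LYP-D3(BJ)/def2-SVP in the gas phase.

Now we go through the other levels, one functional and one basis set at a time. We stay on the basis set of the geometry and have a barrier of 30.8 kcal/mol in electronic energy above the reactant at its lowest located minimum at B3LYP/def2-SVP//B3LYP-D3(BJ)/def2-SVP in the gas phase. Across the arrow stands a reaction energy of -9.8 kcal/mol in electronic energy between the separate, relaxed molecules of the two sides at B3LYP/def2-SVP//B3LYP-D3(BJ)/def2-SVP in the gas phase. Going from B3LYP-D3(BJ)/def2-SVP to B3LYP/def2-SVP//B3LYP-D3(BJ)/def2-SVP, in electronic energy in the gas phase, raises the barrier, counted from the reactant at its lowest located minimum, by 5.4 kcal/mol.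

Then we change the basis set on the geometry's own functional. This single point yields a barrier of 24.5 kcal/mol in electronic energy above the reactant at its lowest located minimum at B3LYP-D3(BJ)/def2-TZVP//B3LYP-D3(BJ)/def2-SVP in the gas phase. For the whole step we write down a reaction energy of -12.7 kcal/mol in electronic energy between the separate, relaxed molecules of the two sides at B3LYP-D3(BJ)/def2-TZVP//B3LYP-D3(BJ)/def2-SVP in the gas phase. Going from B3LYP-D3(BJ)/def2-SVP to B3LYP-D3(BJ)/def2-TZVP//B3LYP-D3(BJ)/def2-SVP, in electronic energy in the gas phase, moves the barrier, counted from the reactant at its lowest located minimum, by 0.9 kcal/mol, which counts as about the same.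

A last single point remains, and the climb comes out as a barrier of 28.0 kcal/mol in electronic energy above the reactant at its lowest located minimum at PBE0-D3(BJ)/def2-TZVP//B3LYP-D3(BJ)/def2-SVP in the gas phase. Across the arrow the calculation has a reaction energy of -13.8 kcal/mol in electronic energy between the separate, relaxed molecules of the two sides at PBE0-D3(BJ)/def2-TZVP//B3LYP-D3(BJ)/def2-SVP in the gas phase. Going from B3LYP-D3(BJ)/def2-SVP to PBE0-D3(BJ)/def2-TZVP//B3LYP-D3(BJ)/def2-SVP, in electronic energy in the gas phase, raises the barrier, counted from the reactant at its lowest located minimum, by 2.6 kcal/mol.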